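Read from `O=[C:4]([CH:1]=[N+:5]=[N-:6])[CH2:2]C(F)F>>[N:6]#[N:5].O=[C:4]=[CH:1][CH2:2]C(F)F`, one bond has to be made, C2-C1, and two bonds have to be broken, C2-C4 and C1-N5. As drawn, from left to right, this step is a Wolff rearrangement. The reactant is a single open-chain molecule, a diazo ketone with a chain of four carbon atoms and no ring. C4 is the carbonyl carbon: it bears the oxygen atom by a double bond and is joined by single bonds to C1 and to C2. C1 is the diazo carbon. It carries one hydrogen atom and, as drawn, a double bond to N5. N5 bears the formal positive charge and is double-bonded in turn to the terminal N6, which bears the formal negative charge. C2 is a methylene carbon that stands between C4 and a difluoromethyl group. The two fluorine atoms sit on the unlabelled carbon of that group, and no bond to that carbon changes. The equation holds no second reactant, and the molecule as a whole is neutral.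

At C1, the bond C1-N5 breaks, and N5 and N6 leave as one unit. N5-N6 rises to a triple bond, and this unit is dinitrogen, a neutral molecule with no formal charges. At the carbon skeleton, C2-C4 breaks and C2-C1 forms, which places the methylene group with its difluoromethyl substituent on C1. C4-C1 rises to a double bond. The carbon-oxygen double bond is drawn on both sides of the equation. The organic product is a ketene: C4 now bears two double bonds, one to oxygen and one to C1, and C1 bears its hydrogen atom and C2. Both barriers count from the reactant at its lowest located minimum, at B3LYP-D3(BJ)/def2-SVP, with geometries and harmonic frequencies of that level, as an ideal gas at 298.15 K and 1 atm; in this class one molecule passes through the saddle point. A Gibbs free energy of activation adds to the electronic barrier the changes in zero-point energy, thermal enthalpy and, times minus the temperature, entropy. In electronic energy 44.6 kcal/mol, in free energy 39.5 kcal/mol: this reaction's correction comes to -5.1 kcal/mol. One molecule keeps its translation and nearly all its rotation: the entropy term alone comes to -2.0 kcal/mol. In the 104 reactions counted for this class the median correction is -4.9 kcal/mol, four in five from -5.6 kcal/mol to -3.6 kcal/mol; here it lies inside that range. For a further reaction of the class: its electronic barrier less 4.9 kcal/mol, margin 1.3 kcal/mol: enough in at least four of five counted reactions. For this reaction the median correction gives 39.7 kcal/mol, the computed barrier 39.5 kcal/mol: a gap of 0.2 kcal/mol, inside the margin. B3LYP-D3(BJ)/def2-SVP puts this step's electronic barrier too high: on the same geometries ωB97M-V/def2-TZVP gives 34.1 kcal/mol.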